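A: `N[C:10](=[O:12])[CH2:4][CH2:1][CH3:7]>>N[C:10]([OH:12])=[CH2:4].[CH2:7]=[CH2:1]` is the first reaction, `N[CH:9]([CH:11]=O)[C:14](=O)[OH:3]>>N[CH:9]=[C:14]=O.O=[CH:11][OH:3]` the second reaction. Do their two barriers keep their order and their distance from each other on the way from electronic energy to free energy?

B: Structures before energies. What is the molecule that enters the first reaction?

A: It is `N[C:10](=[O:12])[CH2:4][CH2:1][CH3:7]`, butanamide. C10 is the carbonyl carbon; it bears the amino group and the doubly bonded O12. A chain of three carbons hangs on C10: the methylene C4, the methylene C1 and the methyl carbon C7. H7 is one of the hydrogens on C7.

B: Which bonds are made there, and which are given up?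

A: O12-H7 forms. C7-H7 breaks, and C4-C1 breaks. That is one new bond against two broken ones. C1-C7 rises to a double bond, C4-C10 rises to a double bond, and C10-O12 drops to a single bond.

B: Which atoms take part at the saddle point?

A: O12, C10, C4, C1, C7 and H7. The reacting atoms form a ring of six.

B: And what is there at the end that was absent at the start?

A: Two molecules where there was one. `N[C:10]([OH:12])=[CH2:4]` is an enol: C10 keeps the amino group, O12 is a hydroxyl oxygen that carries the former H7, and C4 is a methylene carbon doubly bonded to C10. `[CH2:7]=[CH2:1]` is ethene, built from C7 and C1. The carbonyl group is gone. Two double bonds between carbons and a hydroxyl group are new.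

B: Now the molecule of the second reaction.

A: `N[CH:9]([CH:11]=O)[C:14](=O)[OH:3]` is an amino acid that also holds an aldehyde. C9 bears four things: the amino group, a hydrogen, the formyl group with its carbon C11, and the carboxyl group with its carbon C14. O3 is the hydroxyl oxygen of the carboxyl group.

B: What changes in it?

A: C11-O3 forms. C9-C11 breaks, and C14-O3 breaks. C9-C14 rises to a double bond. The hydroxyl group goes over whole from C14 to C11, and O3 keeps its own hydrogen throughout.

B: And the atoms at that saddle point?

A: C9, C11, O3 and C14. The reacting atoms form a ring of four.

B: The products?

A: `N[CH:9]=[C:14]=O` is a ketene with the amino group on C9; C14 holds two double bonds, one to C9 and one to its oxygen. `O=[CH:11][OH:3]` is formic acid: C11 keeps its carbonyl oxygen and its hydrogen and has taken on O3. The carboxyl group and the aldehyde of the start are gone. A ketene and a new acid group stand in their place.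

B: Where are the two alike, going by the drawings?

A: Each starts from a single molecule with an amino group and a carbonyl group. Each makes one bond and gives up two, and one of the broken bonds joins two carbons. Each ends as two molecules.

B: And where do they part?

A: In several places. One ring of reacting atoms has six members, the other four. In the amide a hydrogen atom travels, in the acid a hydroxyl group. The amide has a saturated chain and one oxygen; the acid has three oxygens and no such chain. One gives an alkene and an enol, the other a ketene and an acid.

B: Sorted by what goes in, what comes out and what travels, in the first reaction a hydrogen is among the atoms whose bonds form or break, in the second reaction none is; both start from one molecule and end as more than one.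

A: All barriers here stand at ωB97M-V/def2-TZVP on geometries from B3LYP-D3(BJ)/def2-SVP in the gas phase; each barrier is counted from the minimum at the reactant end of the path. A frequency calculation at B3LYP-D3(BJ)/def2-SVP gives the zero-point and thermal terms; the temperature is 298.15 K.

B: The first reaction's barrier in kcal/mol: electronic energy 69.0; with zero-point energy 64.5; enthalpy 64.1; free energy (harmonic, 1 atm) 65.8; free energy (low modes after Grimme, 1 M) 65.2. The second reaction's barrier in kcal/mol: electronic energy 67.6; with zero-point energy 65.9; enthalpy 65.6; free energy (harmonic, 1 atm) 67.1; free energy (low modes after Grimme, 1 M) 66.5.

A: A move of the standard state from 1 atm to 1 M changes neither free-energy barrier: one species goes in and one saddle point comes out in each reaction. What is left of the last step once the standard state is set aside, -0.6 in the first reaction and -0.6 kcal/mol in the second, is the low modes' treatment after Grimme.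

B: For the amide that splits off ethene and the acid that splits off formic acid, in electronic energy the first reaction's barrier is the higher by 1.4 kcal/mol; in free energy (low modes after Grimme, 1 M) the second reaction's is, by 1.3 kcal/mol: the order has turned round.

A: For the hydrogen shift in the amide and the hydroxyl shift in the acid, adding zero-point energy moves the first reaction's barrier by -4.5 and the second reaction's by -1.7 kcal/mol: the first reaction's step is the lower by 2.8 kcal/mol.

B: C7-H7 breaks and O12-H7 forms in the amide; above 2,500 cm-1 the first reaction has nine modes in the reactant and eight at the saddle point, the second five and five; in both the first count equals the number of bonds to hydrogen atoms.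

A: For the ring of six in the amide and the ring of four in the acid, the modes above 2,500 cm-1 move the first reaction's barrier by -3.5 and the second reaction's by +0.5 kcal/mol: the first reaction's part is the lower by 4.0 kcal/mol; all other modes together move them by -1.0 and -2.2 kcal/mol.

B: Among pairs of a hydrogen shift with a shift of heavy atoms, the zero-point step is the lower where a hydrogen is among the atoms whose bonds form or break, as in 78 of 100 pairs of this kind.

A: The modes above 2,500 cm-1 are the stretches of the bonds to hydrogen; a hydrogen whose bond changes has no such stretch at the saddle point, and its zero-point energy comes off the barrier.

B: The amide's fragmentation has relatives among the calculations: -4.5 kcal/mol is the first reaction's zero-point step; the 345 reactions from one molecule, where a hydrogen goes from carbon to oxygen, have a median of -4.1, with the first tenth at -5.2 and the last at -2.9 kcal/mol: it lies between the two tenths.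

A: The acid's fragmentation has relatives of its own: -1.7 kcal/mol is the second reaction's zero-point step; the 2,894 reactions from one molecule with no hydrogen among the atoms whose bonds form or break, whose changing bonds close a ring of four, have a median of -1.9, with the first tenth at -3.3 and the last at -0.8 kcal/mol: it lies between the two tenths.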